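Which bonds have to be made and broken in `C=CC[N+:5](=[CH2:9])[O-:2].CS[C:6]#[C:1]C>>C=CC[N:5]1[CH2:9][C:1](C)=[C:6](SC)[O:2]1`, and how high is the barrier of this step?

The step drawn here, read from left to right, is a 1,3-dipolar cycloaddition of a nitrone to an alkyne.

Two bonds have to be made: C9-C1 and O2-C6. Neither exists in the drawing on the left, where C9 and O2 belong to one molecule and C1 and C6 to the other. Nothing drawn has to be broken outright, but two multiple bonds give up order: C9-N5 drops to a single bond, and C1-C6 drops from a triple to a double bond.

Now take each partner in turn. The nitrone `C=CC[N+:5](=[CH2:9])[O-:2]` offers a chain of three atoms: C9, N5 and O2. C9 is a methylene end, doubly bonded to N5. N5 carries the formal positive charge and, as its third substituent, an allyl group. O2 is bonded to N5 alone and carries the formal negative charge. The allyl group has a carbon-carbon double bond of its own, which bears no label and is drawn unchanged on the right. The alkyne `C[C:1]#[C:6]SC` has two different ends: C1 bears a methyl group, and C6 bears a methylthio group, attached through sulfur.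

Reading the labels across, the methylene end C9 meets the methyl-bearing C1, and O2 meets the sulfur-bearing C6. At the saddle point the reacting atoms C9, C1, C6, O2 and N5 form a ring of five atoms.

The product `C=CC[N:5]1[CH2:9][C:1](C)=[C:6](SC)[O:2]1` holds a new ring of five atoms, closed by the two new bonds. In it C9 links N5 to C1, C6 bears O2 and the methylthio group, and N5 keeps its allyl group and O2, with the formal charges gone from both.

Counted from the separated molecules; in this class two molecules meet at the saddle point; all at B3LYP-D3(BJ)/def2-SVP in the gas phase, the geometries and harmonic frequencies too. Vibrations keep half a quantum each even at absolute zero: the zero-point energy; its change on the way to the saddle point goes into the barrier. A correction of +1.4 kcal/mol leads from 7.5 kcal/mol in electronic energy to 8.9 kcal/mol with zero-point energy. In the 203 reactions counted for this class the median correction is +1.1 kcal/mol, four in five from +0.8 kcal/mol to +1.4 kcal/mol. Adding 1.1 kcal/mol to the electronic barrier of each of these reactions gave the one with zero-point energy to within 0.3 kcal/mol in at least four cases in five: the margin to keep. For this reaction the sum is 8.6 kcal/mol, the computed barrier 8.9 kcal/mol: a gap of 0.3 kcal/mol, inside the margin.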